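`FC(F)(F)c1ccc([C:8]([CH:7]=[CH2:9])=[N+:2]=[N-:1])cc1`

As drawn, C8 is the hub of the reactant: it carries an aryl ring, the vinyl carbon C7 and the diazo unit. The aryl ring bears a trifluoromethyl group para to C8. C8 is joined by a double bond to N2, which bears a formal positive charge, and N2 is joined by a double bond to the terminal N1, which bears a formal negative charge. C7 carries one hydrogen and is doubly bonded to C9, a methylene end with two hydrogens. The five atoms therefore make an open chain, N1, N2, C8, C7, C9, with a nitrogen at one end and a methylene carbon at the other. The reaction as drawn is `FC(F)(F)c1ccc([C:8]([CH:7]=[CH2:9])=[N+:2]=[N-:1])cc1>>FC(F)(F)c1ccc([C:8]2=[CH:7][CH2:9][N:1]=[N:2]2)cc1`. In the product these same five atoms make up a five-membered ring, and the drawing carries no formal charges. Setting the two sides against each other gives the bond changes. C9-N1 forms and closes the ring. C7-C8 rises to a double bond. C9-C7 and C8-N2 each drop to a single bond. N2-N1 is a double bond on both sides as drawn. C9 keeps its two hydrogens and now stands between C7 and N1. C7 keeps its hydrogen, and C8 keeps the aryl ring, which stays outside the new ring with its trifluoromethyl group unchanged. No hydrogen moves and no atom leaves, so the product is an isomer of the reactant.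

No structure was relaxed in a solvent: each number there rests on single points at the gas-phase geometries and is set against the gas phase; energies are electronic, at B3LYP-D3(BJ)/def2-SVP, the barrier counted from the minimum at the reactant end of the path; 0.5 kcal/mol or less counts as about the same. The calculation gives this ring closure a barrier of 24.0 kcal/mol in the gas phase. In the conductor-like model acetonitrile lowers the barrier by 0.4 kcal/mol and toluene lowers it by 0.2 kcal/mol: both count as about the same as in the gas phase. In SMD acetonitrile lowers the barrier by 1.0 kcal/mol and toluene lowers it by 0.6 kcal/mol. For acetonitrile SMD leaves the barrier 0.6 kcal/mol below the conductor-like model's, the larger of the two gaps between the models. Charges are IAO charges. The labelled atoms are the terminal nitrogen N1, the inner nitrogen N2, the diazo carbon C8, the vinyl carbon C7 and the methylene end C9, and at them C9-N1 forms, C7-C8 rises to a double bond and C9-C7 and C8-N2 each drop to a single bond. At the transition state the labelled atoms bear 0.24 e less charge, signs aside, than at the reactant end of the path. Take 100 steps computed alike whose labelled atoms bear over 0.10 e less charge, signs aside, at the transition state: acetonitrile in the conductor-like model lowers the barrier in 31 of them, leaves it about the same in 36 and raises it in 33; this step is among the 36 with about the same barrier; in SMD acetonitrile lowers this step's barrier.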